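Both reactions start from the same molecule, `Clc1ccccc1[C:6]#[N+:1][O-:9]`, and in both it meets an alkyne with a hydrogen on its terminal carbon. The cyclopropyl member is drawn as `Clc1ccccc1[C:6]#[N+:1][O-:9].C1CC1[C:3]#[CH:4]>>Clc1ccccc1-[c:6]1[n:1][o:9][cH:4][c:3]1C1CC1`. The orientation of addition is common to the pair: C6 bonds to the substituted alkyne carbon C3, and O9 bonds to the terminal carbon C4. Three atoms of the first molecule, C6, N1 and O9, and two of the alkyne, C3 and C4, make up the new ring. The chlorinated aryl group stays on C6 throughout.

One thing differs, the group on C3: `[CH:4]#[C:3]C1CC1` carries a cyclopropyl group, and `[CH:4]#[C:3]C(F)(F)F` carries a trifluoromethyl group. The exchange therefore sits directly on an atom that acquires a new bond, and C4, the carbon that acquires the other new bond, is its neighbour. What does this exchange do to the barrier? Does it reach only the new bond at C3, or O9-C4 as well? And does it alter where the step ends?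

What follows is electronic energy at ωB97M-V/def2-TZVP on geometries from B3LYP-D3(BJ)/def2-SVP in the gas phase, with each barrier counted from the separated molecules, wherever nothing else is named. In the calculation, going from the trifluoromethyl member to the cyclopropyl member raises the barrier in electronic energy above the separated molecules at ωB97M-V/def2-TZVP//B3LYP-D3(BJ)/def2-SVP in the gas phase by 4.8 kcal/mol, from 10.5 kcal/mol to 15.3 kcal/mol.

Now the two transition states, side by side. The bond to examine at this point is C6-C3, which ends on the carbon that carries the exchanged group. C6-C3 at the transition state of the trifluoromethyl member, 2.28 Å, is longer than that bond at the transition state of the cyclopropyl member, 2.23 Å. The next bond to examine is O9-C4, which ends on the neighbouring carbon. O9-C4 at the transition state of the cyclopropyl member, 2.26 Å, is longer than that bond at the transition state of the trifluoromethyl member, 2.21 Å.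

Lengths are one measure of these bonds and bond orders are another; the bond orders are of Wiberg's kind, in the IAO basis, at B3LYP-D3(BJ)/def2-SVP. How far has each bond come within its own member? At the transition state of the trifluoromethyl member, O9-C4 and C6-C3 are about equally far along, and at the transition state of the cyclopropyl member, C6-C3 and O9-C4 are about equally far along. Set side by side, the two members are about the same in the share of its change in bond order that C6-C3 has made and the share of its change in bond order that O9-C4 has made, all at the transition state. And where do these structures stand along the path? Here the optimised geometries give a single answer for the pair: the transition state is early in both members.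

That leaves the far end of the step, the drawn product with its new ring of five atoms. The reaction energy in electronic energy between the separate, relaxed molecules of the two sides at ωB97M-V/def2-TZVP//B3LYP-D3(BJ)/def2-SVP in the gas phase for the cyclopropyl member, -82.2 kcal/mol, is higher than that for the trifluoromethyl member, -87.2 kcal/mol.

For the method used on the geometries, the barrier in electronic energy above the separated molecules at B3LYP-D3(BJ)/def2-SVP in the gas phase for the cyclopropyl member, 11.2 kcal/mol, is higher than that for the trifluoromethyl member, 6.7 kcal/mol.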